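`CC(C)/[CH:2]=[S+:9]/[O-:5].c1csc([CH:1]=[CH2:3])n1`

Two bonds have to be made, C2-C3 and O5-C1, and the reaction as drawn is `CC(C)/[CH:2]=[S+:9]/[O-:5].c1csc([CH:1]=[CH2:3])n1>>CC(C)[C@H:2]1[S:9][O:5][C@H:1](c2nccs2)[CH2:3]1`. The step drawn here, read from left to right, is a 1,3-dipolar cycloaddition of a sulfine (a thiocarbonyl oxide) to an alkene. Nothing here is accepted on the strength of a drawing, so start with what the drawing does show. On the left, `CC(C)/[CH:2]=[S+:9]/[O-:5]` has C2 bearing an isopropyl group and a hydrogen, joined by a double bond to S9, and S9 bears O5; the formal charges are plus on S9 and minus on O5. The partner `[CH2:3]=[CH:1]c1nccs1` has a thiazole ring on C1, and C3 is the methylene end of its double bond to C1. In the drawn product C3-C1 drops to a single bond, and C2-S9 drops to a single bond too. The drawing has S9 joined to O5 by a single bond on both sides, and the formal charges are gone. Count the atoms around the new ring: C2, C3, C1, O5 and S9, five in all, with the isopropyl group on C2 and the thiazole ring on C1.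

That much is bookkeeping. It tells which atoms end up joined, and the path between is still open. Two new bonds on one path raise a plain question of sequence, and a second one of where the highest point stands. For the answers, two conventions have to be fixed: barriers are counted from the complex of the two partners; unless something else is named they are given in electronic energy, in the gas phase, at B3LYP-D3(BJ)/def2-SVP. In the same way, the bond orders are of Wiberg's kind, in the IAO basis.

Do C2-C3 and O5-C1 change together, or does one of them go first? Along the path C2-C3 changes before O5-C1. Along the path the bonds change in one stage. A claim of that kind needs a figure behind it for each bond. At what point of the stretch does C2-C3 reach the midpoint of its change, and at what point does O5-C1? C2-C3 reaches half of its change at 38% of the stretch of the path in which the bonds change, and O5-C1 reaches half of its change at 67% of that stretch.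

Where does the transition state lie? The transition state lies at 37% of that stretch. Judged by how far the bond changes have come, the transition state is early. Check C2-C3 and O5-C1 at that saddle point by length and bond order: at 37% of the stretch of the path in which the bonds change the electronic energy at B3LYP-D3(BJ)/def2-SVP in the gas phase is 11.8 kcal/mol above the complex of the two partners, with C2-C3 at 2.06 Å (bond order 0.47), O5-C1 at 2.42 Å (0.21). At the transition state, O5-C1 is less advanced than C2-C3.

How high is the climb to that saddle point, and what does a second level make of it? The calculation sets a barrier in electronic energy above the complex of the two partners at B3LYP-D3(BJ)/def2-SVP in the gas phase that comes to 11.8 kcal/mol beside a barrier in electronic energy above the complex of the two partners at ωB97M-V/def2-TZVP//B3LYP-D3(BJ)/def2-SVP in the gas phase that comes to 20.4 kcal/mol.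

Where do C2-C3 and O5-C1 stand on the far side of the saddle point? At 99% of the stretch of the path in which the bonds change the electronic energy at B3LYP-D3(BJ)/def2-SVP in the gas phase is 24.5 kcal/mol below the complex of the two partners, with C2-C3 at 1.54 Å (bond order 0.99), O5-C1 at 1.58 Å (0.86). The point at 99% of that stretch is not the path's end: its energy stands 11.0 kcal/mol above the minimum at the product end of the path. The calculation gives a reaction energy in electronic energy between the minima at the two ends of the path at B3LYP-D3(BJ)/def2-SVP in the gas phase that comes to -35.5 kcal/mol. The transition state computed for this step is the exo one. The def2-SVP basis is too small for the bonds of oxidised sulfur. On the same geometries the more reliable ωB97M-V/def2-TZVP gives this step a reaction energy of -30.5 kcal/mol.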